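Study notes, to reread later: on the nitrile imine `c1ccc([N-:5][N+:2]#[CH:1])cc1` a phenyl ring sits on N5 and a single hydrogen on C1, and on the alkyne `CO[C:8]#[CH:7]` a methoxy group sits on C8 and a hydrogen on C7. The whole step as drawn: `c1ccc([N-:5][N+:2]#[CH:1])cc1.CO[C:8]#[CH:7]>>CO[c:8]1[cH:1][n:2][n:5](-c2ccccc2)[cH:7]1`. The step drawn here, read from left to right, is a 1,3-dipolar cycloaddition of a nitrile imine to an alkyne. In the nitrile imine, N2 carries the formal plus charge and N5 the formal minus charge, with a triple bond from N2 to C1 and a single bond from N2 to N5. In the alkyne, C7 is the terminal carbon and C8-C7 is the triple bond. Two bonds form: C1-C8, between the hydrogen-bearing end of the nitrile imine and the oxygen-bearing alkyne carbon, and N5-C7, between the phenyl-bearing nitrogen and the terminal alkyne carbon. At the saddle point the reacting atoms form a ring of five. The product is a neutral pyrazole with no formal charges as drawn. Written with alternating bonds, C1-N2 drops to a double bond, and C8-C7 drops to a double bond. The methoxy-bearing ring carbon C8 stands between C1 and C7. Barriers are heights above the separated molecules; a solvent model enters by single points alone, on the geometries optimised in the gas phase; the barriers told here are electronic energies, all at B3LYP-D3(BJ)/def2-SVP. This step's barrier is 5.8 kcal/mol in the gas phase and 7.7 kcal/mol in a conductor-like polarizable continuum model of acetonitrile, a shift of +1.9 kcal/mol with the change of medium. Taking the 341 counted steps of the class together, the shifts centre on a median of +2.1 kcal/mol, with eight of ten inside +1.3 kcal/mol to +3.1 kcal/mol; this step is one of the counted; it lies within that span. When a further step of the class is taken up, the barrier in the gas phase plus 2.1 kcal/mol serves as the estimate of the one in the conductor-like model of acetonitrile, the margin being 1.0 kcal/mol, the span's greatest distance from the median; the margin is as wide as the shift scatters in the class and says nothing of a model's accuracy. On the present step 5.8 kcal/mol plus 2.1 kcal/mol comes out at 7.9 kcal/mol; computed in the conductor-like model of acetonitrile, the barrier is 7.7 kcal/mol; the gap, 0.2 kcal/mol, lies inside the margin; had nothing been added, 1.9 kcal/mol would lie between the two.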